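Start with what is drawn, and trust nothing else yet: `CO[C:3]1=[CH:5][CH:6]=[CH:4]C1.COC(=O)C[CH:8]=[O:2]>>COC(=O)C[C@H:8]1[C@@:3]2(OC)C[C@H:4]([CH:6]=[CH:5]2)[O:2]1`. C3 carries a methoxy group and is doubly bonded to C5, while C4 is doubly bonded to C6 and carries hydrogen. A ring methylene group links C3 and C4, which closes a five-membered ring. In the other molecule C8 is the aldehyde carbon, doubly bonded to O2, and a methylene group joins it to the ester group.

Which bonds have to change? C3-C8 and C4-O2 are the new bonds, C3-C5, C6-C4 and C8-O2 each drop to a single bond, and C5-C6 rises to a double bond. As drawn, from left to right, this step is a hetero-Diels-Alder reaction of a diene with a heterodienophile. At the transition state the reacting atoms form a ring of six atoms, and the path is exo.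

What should the barrier be, judged from the drawing alone? The forecaster reasoned that the methoxy group would enrich the diene and that the aldehyde would act as the acceptor. It expected C4 to be the most nucleophilic end of the diene, so the preferred pairing would put C4 on C8. The forecaster judged the drawn pairing of C8 with C3 to be a mismatch. The forecaster concluded that this mismatch and the weak driving force of giving up a carbonyl pi bond would push the barrier above that of an ordinary all-carbon cycloaddition of a cyclopentadiene.

And the overall energy? It reasoned that two new sigma bonds would be paid for with a carbonyl pi bond and an alkene pi bond. It expected the bicyclic framework and the lost conjugation of the methoxy oxygen to cost energy, and it still expected a downhill step.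

To pin down what is being quoted, unless the sentence names something else, read every energy as electronic energy at ωB97M-V/def2-TZVP on geometries from B3LYP-D3(BJ)/def2-SVP in the gas phase and every barrier as measured from the separated molecules. How high is the saddle point, then? The calculation arrives at a barrier of 20.8 kcal/mol in electronic energy above the separated molecules at ωB97M-V/def2-TZVP//B3LYP-D3(BJ)/def2-SVP in the gas phase. The blind forecast of 27.0 kcal/mol for the barrier in electronic energy above the separated molecules at ωB97M-V/def2-TZVP//B3LYP-D3(BJ)/def2-SVP in the gas phase was 6.2 kcal/mol too high.

Can one number be trusted alone? On the geometries optimised at B3LYP-D3(BJ)/def2-SVP, the saddle point's and those of the minima on both sides, the barrier in electronic energy above the separated molecules in the gas phase comes to 16.3 kcal/mol at B3LYP-D3(BJ)/def2-SVP, 25.3 kcal/mol at B3LYP/6-31G(d), 15.5 kcal/mol at B3LYP-D3(BJ)/6-31G(d), 19.4 kcal/mol at ωB97X-D/def2-SVP and 20.8 kcal/mol at ωB97M-V/def2-TZVP. How far does each level stand from the one that made the geometries? Set against B3LYP-D3(BJ)/def2-SVP, B3LYP/6-31G(d)//B3LYP-D3(BJ)/def2-SVP raises the barrier, counted from the separated molecules, by 9.0 kcal/mol; both barriers are in electronic energy in the gas phase. In the next comparison, set against B3LYP-D3(BJ)/def2-SVP, B3LYP-D3(BJ)/6-31G(d)//B3LYP-D3(BJ)/def2-SVP moves the barrier, counted from the separated molecules, by 0.8 kcal/mol: the two values count as about the same; both barriers are in electronic energy in the gas phase. For the third, set against B3LYP-D3(BJ)/def2-SVP, ωB97X-D/def2-SVP//B3LYP-D3(BJ)/def2-SVP raises the barrier, counted from the separated molecules, by 3.1 kcal/mol; both barriers are in electronic energy in the gas phase.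

What about the surroundings of the molecules? At B3LYP-D3(BJ)/def2-SVP, in electronic energy, a conductor-like polarizable continuum model of acetonitrile in place of the gas phase raises the barrier, counted from the separated molecules, by 1.2 kcal/mol. With the second model of that solvent, at B3LYP-D3(BJ)/def2-SVP, in electronic energy, the SMD (solvation model based on density) continuum model of acetonitrile in place of the gas phase raises the barrier, counted from the separated molecules, by 2.1 kcal/mol. Turning to the other solvent, at B3LYP-D3(BJ)/def2-SVP, in electronic energy, a conductor-like polarizable continuum model of toluene in place of the gas phase moves the barrier, counted from the separated molecules, by 0.7 kcal/mol: the two values count as about the same. In the remaining case, at B3LYP-D3(BJ)/def2-SVP, in electronic energy, the SMD (solvation model based on density) continuum model of toluene in place of the gas phase raises the barrier, counted from the separated molecules, by 1.8 kcal/mol.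

Where does the step lead? The calculation yields a reaction energy that comes to -10.4 kcal/mol in electronic energy between the separate, relaxed molecules of the two sides at ωB97M-V/def2-TZVP//B3LYP-D3(BJ)/def2-SVP in the gas phase. The blind forecast of -12.0 kcal/mol for the reaction energy in electronic energy between the separate, relaxed molecules of the two sides at ωB97M-V/def2-TZVP//B3LYP-D3(BJ)/def2-SVP in the gas phase was 1.6 kcal/mol too low, which counts as a hit. The path itself has a reaction energy that comes to -3.6 kcal/mol in electronic energy between the minima at the two ends of the path at ωB97M-V/def2-TZVP//B3LYP-D3(BJ)/def2-SVP in the gas phase. The path also carries a reaction energy that comes to 1.9 kcal/mol in electronic energy between the minima at the two ends of the path at B3LYP-D3(BJ)/def2-SVP in the gas phase.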